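What can be claimed before any number? Only what the drawings show. The two reactions are `[CH:3]#[N+:4][S-:1].C[C:5](C)=[CH:7]c1cccc(Cl)c1>>C[C:5]1(C)[S:1][N:4]=[CH:3][C@H:7]1c1cccc(Cl)c1` and `[CH:3]#[N+:4][S-:1].C[C:5](C)=[CH:7]c1c(F)c(F)c(F)c(F)c1F>>C[C:5]1(C)[S:1][N:4]=[CH:3][C@@H:7]1c1c(F)c(F)c(F)c(F)c1F`. In both, the alkene carbon C5 carries two methyl groups, and the alkene carbon C7 carries one hydrogen and an aryl ring. Facing them stands `[CH:3]#[N+:4][S-:1]`, with C3 at one end and S1 at the other. Two bonds form, C3-C7 and S1-C5, while C7-C5 drops to a single bond and C3-N4 drops from a triple to a double bond.

What exactly has been changed? Only the aryl ring: 3-chlorophenyl in one member, pentafluorophenyl in the other. It sits directly on C7, an atom of the forming C3-C7 bond. What should a ring in that place do to the barrier? The forecaster reasoned that five fluorines would pull density from the alkene and lower its empty orbital. It expected C7 to become a better site for the electron push from the sulfur end, but it mistook the carbon: that site is C5, to which S1 bonds. The forecaster also expected the pentafluorophenyl ring to stabilise partial negative charge at C7. The ortho fluorines might twist the ring and blunt part of that gain. The forecaster judged the electronic effect the stronger one. The forecaster concluded that the pentafluorophenyl member would have the lower barrier and guessed the size of the gap.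

For the barriers themselves, unless something else is named, an energy here is an electronic energy at ωB97M-V/def2-TZVP on geometries from B3LYP-D3(BJ)/def2-SVP in the gas phase, and a barrier is counted from the separated molecules. The blind forecast that the pentafluorophenyl member would have the lower barrier does not hold: the barrier in electronic energy above the separated molecules at ωB97M-V/def2-TZVP//B3LYP-D3(BJ)/def2-SVP in the gas phase for the 3-chlorophenyl member, 10.1 kcal/mol, is lower than that for the pentafluorophenyl member, 11.6 kcal/mol. On the size of the gap, the blind forecast of 2.5 kcal/mol for the gap by which the pentafluorophenyl member would lie below the other, both barriers taken in electronic energy above the separated molecules at ωB97M-V/def2-TZVP//B3LYP-D3(BJ)/def2-SVP in the gas phase, came out 4.0 kcal/mol too large. Counted between the two members, the barrier in electronic energy above the separated molecules at ωB97M-V/def2-TZVP//B3LYP-D3(BJ)/def2-SVP in the gas phase of the 3-chlorophenyl member lies 1.5 kcal/mol below that of the pentafluorophenyl member.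

A barrier leaves open what the transition state looks like, and a sceptic wants that too. The measure of bond change comes first: bond orders are Wiberg bond orders in the IAO basis, at B3LYP-D3(BJ)/def2-SVP. The ring sits on C7. The bond to ask about is C3-C7, then S1-C5. Do the two members part company on either one? The two members are about the same in the C3-C7 distance, the S1-C5 distance, the mean share of their change in bond order that the two forming bonds have made and the synchronicity, all at the transition state. And within the pentafluorophenyl member, how do the two forming bonds stand against each other? C3-C7 and S1-C5 are about equally far along at the transition state of the pentafluorophenyl member. Where on the path does this point lie? The transition state is early in both members.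

The step ends in `CC1(C)SN=C[C@H]1c1cccc(Cl)c1` for one member and `CC1(C)SN=C[C@@H]1c1c(F)c(F)c(F)c(F)c1F` for the other. What energy belongs to that end point? The reaction energy in electronic energy between the separate, relaxed molecules of the two sides at ωB97M-V/def2-TZVP//B3LYP-D3(BJ)/def2-SVP in the gas phase for the pentafluorophenyl member, -49.6 kcal/mol, is higher than that for the 3-chlorophenyl member, -51.6 kcal/mol.

A sceptic asks last about the method behind the energies. The barrier in electronic energy above the separated molecules at B3LYP-D3(BJ)/def2-SVP in the gas phase for the pentafluorophenyl member, 6.0 kcal/mol, and that for the 3-chlorophenyl member, 5.2 kcal/mol, are about the same.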